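Read the groups on and next to the reacting atoms straight from the drawing: `[Cl:7][C:1][Cl:9].O=[N+]([O-])c1ccc([C:8]#[C:6]c2ccccc2)cc1>>O=[N+]([O-])c1ccc([C:8]2=[C:6](c3ccccc3)[C@@:1]2([Cl:7])[Cl:9])cc1`. The step drawn here, read from left to right, is an addition of a singlet carbene to an alkyne (a cyclopropene forms).

The carbene is dichlorocarbene. Its carbon, C1, is bonded to two chlorine atoms, Cl7 and Cl9, and to nothing else; it carries no hydrogen and no formal charge. The other reactant is an alkyne with an aromatic ring on each end. Its triple bond joins C8 and C6, and neither of these two carbons bears a hydrogen. C6 carries a plain phenyl ring. C8 carries a benzene ring with a nitro group in the para position, so the two ends of the triple bond differ in what they bear. The nitro group is drawn with a positive nitrogen and a negative oxygen, and it sits on the ring carbon opposite the one bonded to C8. Neither aromatic ring and no atom of the nitro group changes its bonds from left to right.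

Two new bonds form in this step, C1-C8 and C1-C6, one from the carbene carbon to each end of the alkyne. The C8-C6 triple bond drops to a double bond. No atom leaves, so the product contains every atom of both reactants. New in the product is a three-membered ring of C1, C8 and C6 with a double bond inside it. C1 now bears four bonds, two to chlorine and two to carbon, while C8 bears the nitrophenyl ring and C6 the phenyl ring.

Geometries from B3LYP-D3(BJ)/def2-SVP; on them electronic energies in the gas phase, barriers from the complex of the two partners. Counted from the separated molecules this step's barrier at B3LYP-D3(BJ)/def2-SVP is negative, -5.9 kcal/mol: the two first bind to a complex 7.4 kcal/mol below them, and the saddle point still lies below where they started; so the barriers here count from that complex. Keep basis-set superposition in mind: with a double-zeta basis, partners that sit close use each other's basis functions, so the complex and the saddle point both come out a few kcal/mol too low relative to the separated molecules. Between B3LYP-D3(BJ)/def2-SVP and B3LYP-D3(BJ)/def2-TZVP this step's barrier moves by -0.1 kcal/mol: from 1.5 kcal/mol to 1.4 kcal/mol. Among the 111 steps of its class computed alike the median move is +0.6 kcal/mol; between 0.0 kcal/mol and +1.1 kcal/mol lie eight of ten: this step lies under the lower end of that span. Add the class's median to a barrier at B3LYP-D3(BJ)/def2-SVP: in eight of ten or more of these steps the sum lay within 0.6 kcal/mol of the barrier at B3LYP-D3(BJ)/def2-TZVP; on a next step of the class allow for as much. This step's own sum, 2.1 kcal/mol, misses its barrier at B3LYP-D3(BJ)/def2-TZVP by 0.7 kcal/mol: more than the allowance; without the median added the miss is 0.1 kcal/mol; this step is itself among the 111 steps counted.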